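`C[C@]1(C2CC2)C[C@@H:6]2[N:1]=[N:8][C@H:4]1[CH:7]=[N:5]2>>C[C@]1(C2CC2)C[CH:6]=[N:5][CH:7]=[CH:4]1.[N:8]#[N:1]`

`CC1(C)C[C@H:6]2[N:1]=[N:8][C@@H:4]1[CH:7]=[N:5]2>>CC1(C)C[CH:6]=[N:5][CH:7]=[CH:4]1.[N:8]#[N:1]`

Read from left to right, both reactions drawn here are of one class: each is a retro-Diels-Alder loss of dinitrogen from the bridged adduct of an azine and an alkene or allene.

In the cyclopropyl member and the methyl member alike, the reacting core is the same bicycle: two bridgehead carbons, C4 and C6, each carrying one hydrogen, are joined by three bridges of two atoms each. One bridge is the nitrogen pair N8 and N1, double-bonded to each other, with N8 on C4 and N1 on C6. Another is C7 and N5, also double-bonded, with C7 on C4 and N5 on C6. The third is an unlabelled quaternary carbon on C4 and an unlabelled methylene carbon on C6. In both members C4-N8 and N1-C6 break, and no bond forms between atoms that were apart. C4-C7 rises to a double bond, C6-N5 rises to a double bond, N5-C7 drops to a single bond, and N8-N1 rises to a triple bond. The one changed group stands on the quaternary carbon, which bears a methyl group and a cyclopropyl group in the cyclopropyl member and two methyl groups in the methyl member. That carbon is next to C4, an atom that loses a bond, and its own bonds stay as drawn. The products are dinitrogen and a six-membered ring of C4, C7, N5, C6 and the two unlabelled carbons.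

Both members' barriers are counted from the reactant at its lowest located minimum; both media use one set of geometries, optimised in the gas phase; the numbers compared are electronic energies at B3LYP-D3(BJ)/def2-SVP; two barriers that lie 1.0 kcal/mol or less apart count as too close to call.

In the gas phase the barrier is 9.4 kcal/mol for the cyclopropyl member and 8.2 kcal/mol for the methyl member: the two lie 1.2 kcal/mol apart, and the methyl member has the lower barrier.

In a conductor-like polarizable continuum model of acetonitrile, the cyclopropyl member has a barrier of 11.4 kcal/mol and the methyl member one of 10.1 kcal/mol: the methyl member has the lower barrier, by 1.3 kcal/mol.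

Set against the gas phase, the conductor-like model of acetonitrile moves the cyclopropyl member's barrier by +2.0 kcal/mol and the methyl member's by +1.9 kcal/mol: the gap (the methyl member's barrier less the cyclopropyl member's) goes from -1.2 kcal/mol to -1.3 kcal/mol and so moves by 0.1 kcal/mol.

Taking the counted pairs of the class together, 416 pairs of 385 reactions, a barrier's move has a median size of 1.7 kcal/mol, a gap's move one of 0.1 kcal/mol, and eight of ten gaps move by no more than 0.3 kcal/mol; 71 of the pairs have a gap that is called in the gas phase: in the conductor-like model of acetonitrile the order is kept in 44 of these, turned round in none and too close to call in 27; the class's count takes in this pair too.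

As for a further pair of this class, the gap in the gas phase carries over to the conductor-like model of acetonitrile as it is, within 0.3 kcal/mol in eight cases of ten; a single barrier is another matter: its median move, 1.7 kcal/mol, is at least twice the gap's, 0.1 kcal/mol; the 0.3 kcal/mol comes from the spread of the gaps' moves and says nothing of the error of the continuum model.

This pair's gap moves by 0.1 kcal/mol, within the allowance of 0.3 kcal/mol; the pair's order holds: the methyl member has the lower barrier in the gas phase and in the conductor-like model of acetonitrile.

How often such an estimate holds was counted on some computed cases of the class; for further cases it may hold less often.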